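The starting structure `C[C:9]1(C)[C:8](=O)[O:6][C@H:1]1c1ccccc1F` is a lactone with a four-membered ring. C1 carries one hydrogen and an ortho-fluorophenyl group and is bonded to the ring oxygen O6. O6 is bonded in turn to the carbonyl carbon C8, which holds the second oxygen, and C8 is bonded to C9. C9 carries two methyl groups and is bonded to C1, which completes the ring. The ring can come apart along either pair of opposite bonds. In the loss of a ketene, C9-C1 breaks and O6-C8 breaks, while C9-C8 rises to a double bond and C1-O6 rises to a double bond: `C[C:9]1(C)[C:8](=O)[O:6][C@H:1]1c1ccccc1F>>C[C:9](C)=[C:8]=O.Fc1ccccc1[CH:1]=[O:6]`. In the loss of carbon dioxide, C9-C8 breaks and C1-O6 breaks, while C9-C1 rises to a double bond and O6-C8 rises to a double bond: `C[C:9]1(C)[C:8](=O)[O:6][C@@H:1]1c1ccccc1F>>C[C:9](C)=[CH:1]c1ccccc1F.O=[C:8]=[O:6]`. The lactones drawn for the two paths are mirror images, and either enantiomer can take either path. Both paths touch the same four ring bonds, and what breaks on one path gains double-bond character on the other.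

From these structures the forecaster reasoned that stretching C1-O6 would leave a partly cationic benzylic carbon. The forecaster thought that the aryl ring on C1 would stabilise that carbon by conjugation. The departing oxygen was thought to keep its charge on a growing carboxyl fragment. The two methyl groups on C9 should help too, with a trisubstituted alkene conjugated to the ring as product. Carbon dioxide would be an extraordinarily stable leaving fragment, and its stability should already be felt at the transition state. The forecaster argued that the ketene path would have to break the strong bond C9-C1 without a comparable electronic sink. O6-C8 was thought to be reluctant to break. Dimethylketene should give much less stabilisation than carbon dioxide, and the aldehyde should recover less conjugation than the alkene. The forecaster expected that the loss of carbon dioxide would have the lower barrier. The forecaster guessed the size of the gap as well.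

Barriers are counted from the reactant at its lowest located minimum; unless something else is named they are given in electronic energy, in the gas phase, at ωB97M-V/def2-TZVP//B3LYP-D3(BJ)/def2-SVP. The order of the two barriers: the blind forecast that the loss of carbon dioxide path would have the lower barrier holds: the barrier in electronic energy above the reactant at its lowest located minimum at ωB97M-V/def2-TZVP//B3LYP-D3(BJ)/def2-SVP in the gas phase on the loss of carbon dioxide path, 45.5 kcal/mol, is lower than that on the loss of a ketene path, 61.3 kcal/mol. The blind forecast of 10.0 kcal/mol for the gap by which the loss of carbon dioxide path would lie below the other, both barriers taken in electronic energy above the reactant at its lowest located minimum at ωB97M-V/def2-TZVP//B3LYP-D3(BJ)/def2-SVP in the gas phase, came out 5.8 kcal/mol too small.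

By bond order is meant the Wiberg bond order in the IAO basis, by charge the IAO charge, at B3LYP-D3(BJ)/def2-SVP. With these measures each transition state can be read bond by bond, beginning with the ketene path. There the two breaking bonds are C9-C1 and O6-C8. In the calculation, C9-C1 has made 78% of its change in bond order at the transition state of the loss of a ketene path, and O6-C8 has made 56% of its change in bond order. Seen along the path as a whole, the transition state of the loss of a ketene path is late.

Turning to the loss of carbon dioxide, the two breaking bonds are C9-C8 and C1-O6. Here C1-O6 has made 82% of its change in bond order at the transition state of the loss of carbon dioxide path, while C9-C8 has made 34% of its change in bond order. On the same scale, the transition state of the loss of carbon dioxide path is central.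

With both transition states in view, the loss of carbon dioxide path is favoured over the loss of a ketene path, of the paths computed. In numbers, the barrier in electronic energy above the reactant at its lowest located minimum at ωB97M-V/def2-TZVP//B3LYP-D3(BJ)/def2-SVP in the gas phase of the loss of carbon dioxide path lies 15.8 kcal/mol below that of the loss of a ketene path. The method behind the geometries carries barriers of its own: the barrier in electronic energy above the reactant at its lowest located minimum at B3LYP-D3(BJ)/def2-SVP in the gas phase on the loss of a ketene path, 53.0 kcal/mol, is higher than that on the loss of carbon dioxide path, 38.5 kcal/mol. For the two product pairs, the reaction energy in electronic energy between the separate, relaxed molecules of the two sides at ωB97M-V/def2-TZVP//B3LYP-D3(BJ)/def2-SVP in the gas phase on the loss of a ketene path, 36.4 kcal/mol, is higher than that on the loss of carbon dioxide path, -7.9 kcal/mol.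

The charges on the four ring atoms can now be taken in turn. At the carbonyl carbon, the charge on C8 at the transition state of the loss of carbon dioxide path, 0.55 e, is more positive than that at the transition state of the loss of a ketene path, 0.42 e. At the ring oxygen, the charge on O6 at the transition state of the loss of a ketene path, -0.42 e, is more positive than that at the transition state of the loss of carbon dioxide path, -0.53 e. The carbon with the two methyl groups gives the next comparison: the charge on C9 at the transition state of the loss of carbon dioxide path, -0.06 e, is more positive than that at the transition state of the loss of a ketene path, -0.09 e. At the carbon bearing the aryl ring, the charge on C1 at the transition state of the loss of a ketene path, 0.21 e, is more positive than that at the transition state of the loss of carbon dioxide path, 0.09 e. Does the charge on C1 at the transition state go along with the barrier?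

In this pair the lower barrier in electronic energy above the reactant at its lowest located minimum at ωB97M-V/def2-TZVP//B3LYP-D3(BJ)/def2-SVP in the gas phase goes with the less positive charge on C1 at the transition state.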